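In `C[NH:3][C:5](=[O:2])/[C:8](N)=[N:6]/N>>C[NH:3][N:6](N)[C:8](N)=[C:5]=[O:2]`, the bond N3-N6 forms. The bond N3-C5 breaks. The steps classed with this one are steps that start from one molecule, taken from a public data set and computed anew; they share one pattern of bonds with it: a nitrogen-nitrogen bond forms, a carbon-nitrogen bond breaks, a carbon-carbon single bond becomes a double bond and a carbon-nitrogen double bond becomes a single bond. The sorting looks at the changing bonds and at which of them share an atom, at nothing beyond in the molecule; the members hold up to 9 non-hydrogen atoms. The reactant is an open-chain molecule with a secondary amide at one end. Its carbonyl carbon C5 bears the double-bonded oxygen O2 and the amide nitrogen N3, and N3 carries a methyl group and one hydrogen. A single bond joins C5 to C8. C8 bears an amino group and is double-bonded to N6, and N6 carries a second amino group. Along the chain, N3 and N6 are separated by the two carbon atoms C5 and C8, and the new bond links these two nitrogen atoms across that pair. At the saddle point four of the five labelled atoms form a ring, and O2 lies outside it. C5-C8 rises to a double bond and C8-N6 drops to a single bond. The product is a ketene: C5 now bears two double bonds, to C8 and to O2, and no nitrogen. N6 now bears three single bonds, to C8, to N3 and to its amino group, and the amino nitrogen, N6 and N3 form an unbranched chain of three nitrogen atoms. In this class one molecule passes through the saddle point; its barriers here are measured from the minimum at the reactant end of the path, at B3LYP-D3(BJ)/def2-SVP, on that level's own geometries and harmonic frequencies, the gas ideal at 1 atm, 298.15 K. A free energy of activation holds more than the electronic barrier: the changes in zero-point energy and thermal enthalpy, and the entropy change times minus the temperature. This step's barrier goes from 86.9 kcal/mol in electronic energy to 85.1 kcal/mol in free energy: by -1.8 kcal/mol. In the 56 steps counted for this class the median correction is -1.5 kcal/mol, four in five from -2.5 kcal/mol to -0.6 kcal/mol; this step's correction lies inside that range. For a further step of the class: its electronic barrier less 1.5 kcal/mol, margin 1.0 kcal/mol: enough in at least four of five counted steps. Checked on this step itself: 85.4 kcal/mol from the rule, 85.1 kcal/mol from the calculation, a distance of 0.3 kcal/mol, inside the margin.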